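A: The forecaster saw the structures and the bonds that change, along with the level and the medium. It saw none of the calculated numbers. The step is `C1CC[CH:7]([S:1][S@:4](C2OCCO2)=[O:2])C1>>C1COC([S:4][OH:2])O1.C1CC[C:7](=[S:1])C1`.

B: What kind of step is that?

A: The step drawn here, read from left to right, is a syn elimination of a thiosulfinate over five centres, giving a thiocarbonyl compound and a sulfenic acid.

B: And which bonds are involved, atom by atom?

A: H7-C7 breaks, H7-O2 forms and S1-S4 breaks. C7-S1 rises to a double bond, and S4-O2 drops to a single bond. The cyclopentane ring stays whole, and so does the five-membered ring with two oxygens on S4. O2, S4, S1, C7 and H7 make up the ring of five atoms at the transition state.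

B: What would the forecaster make of the cost?

A: The forecaster reasoned that the sulfur-sulfur bond was weak and that stretching it should cost little. It expected the hydrogen transfer to be the demanding part. The forecaster argued that the carbon-hydrogen bond on the ring carbon was strong and that the sulfinyl oxygen was only a moderate base. The forecaster assumed that the acetal carbon on S4 would ease the sulfur-sulfur cleavage. The forecaster inferred a value for the barrier from these points.

B: And what would the saddle point look like?

A: The forecaster pictured H7 midway between carbon and oxygen. It guessed a stretched length for each of H7-C7 and S1-S4. The forecaster reasoned that the hydrogen shift and the sulfur bond cleavage should stand at a like stage, and that the position should be central.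

B: How high is the climb, then?

A: The level is ωB97M-V/def2-TZVP//B3LYP-D3(BJ)/def2-SVP in the gas phase, the energies are given in electronic energy and a barrier is counted from the reactant at its lowest located minimum, unless something else is named. One set of structures, the saddle point and the minima on both sides as optimised at B3LYP-D3(BJ)/def2-SVP, gives a barrier in electronic energy above the reactant at its lowest located minimum in the gas phase of 15.3 kcal/mol at B3LYP-D3(BJ)/def2-SVP, 18.7 kcal/mol at B3LYP-D3(BJ)/6-31G(d), 26.6 kcal/mol at M06-2X/def2-TZVP, 27.4 kcal/mol at ωB97X-D/def2-TZVP and 28.3 kcal/mol at ωB97M-V/def2-TZVP. The blind forecast of 29.0 kcal/mol for the barrier in electronic energy above the reactant at its lowest located minimum at ωB97M-V/def2-TZVP//B3LYP-D3(BJ)/def2-SVP in the gas phase lies 0.7 kcal/mol over the calculated value and counts as a hit.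

B: And the two sides of the step?

A: Between them the calculation places a 13.2 kcal/mol reaction energy at ωB97M-V/def2-TZVP//B3LYP-D3(BJ)/def2-SVP in the gas phase, in electronic energy, between the separate, relaxed molecules of the two sides.

B: Now the geometry, with H7-C7 to begin.

A: The optimised structures carry an H7-C7 distance of 1.11 Å at the reactant end of the path and an H7-C7 distance of 1.32 Å at the transition state. The forecast of 1.40 Å for H7-C7 is 0.08 Å longer than the calculated value and counts as a hit.

B: The pair of sulfurs?

A: The path opens with an S1-S4 distance of 2.23 Å at the reactant end of the path and reaches an S1-S4 distance of 2.61 Å at the transition state. On this bond, the forecast of 2.60 Å for S1-S4 is 0.01 Å shorter than the calculated value and counts as a hit.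

B: What about the oxygen side of the hydrogen?

A: There the computed path has an H7-O2 distance of 1.26 Å, and then an H7-O2 distance of 0.97 Å at the product end of the path.

B: Now the electrons.

A: The bond orders are of Wiberg's kind, in the IAO basis and the charges are IAO charges, at B3LYP-D3(BJ)/def2-SVP. The saddle point has H7-C7 with a bond order of 0.46 at the transition state, H7-O2 with a bond order of 0.42 and S1-S4 with a bond order of 0.40. H7-C7 and H7-O2 are about equally far along at the transition state.

B: What happens at the sulfinyl group?

A: On its sulfur we have S4 with a charge of 0.86 e at the reactant end of the path and S4 with a charge of 0.59 e at the transition state. On its oxygen we have O2 with a charge of -0.79 e at the reactant end of the path and O2 with a charge of -0.65 e at the transition state.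

B: And the look of the transition state?

A: The path runs in one stage. On average the three forming and breaking bonds stand at 48% of their change in bond order at the transition state. On its position, the blind forecast that the transition state would be central holds: the transition state is central.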